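What could the forecaster see, and what not? It had the two drawn molecules, the list of bonds that change and the boat shape of the ring of six reacting atoms; it had no energy and no length. Partner A is `[CH2:1]=[CH:5][CH2:8][B:9]1OCCO1`, which bears C1, C5, C8 and B9, and partner B is `CC[CH:2]=[O:7]`, which bears C2 and O7. The whole change, as drawn, is `C1CO[B:9]([CH2:8][CH:5]=[CH2:1])O1.CC[CH:2]=[O:7]>>CC[C@H:2]([CH2:1][CH:5]=[CH2:8])[O:7][B:9]1OCCO1`. Read off the structures, C1-C2 forms and B9-O7 forms, while C8-B9 breaks. Boron sits in a ring of five atoms with two oxygens, and the allyl chain hangs on it through C8.

From the structures one would expect the aldehyde oxygen to reach for boron while the terminal alkene carbon attacks the carbonyl carbon. The forecaster reasoned that the boron-oxygen contact is dative and could therefore advance while the carbon-carbon bond stayed long. It reasoned that an advanced boron-oxygen bond beside two bonds only partly changed should make the transition state central. For the energy, the forecaster assumed a chair as reference and counted from the complex in which oxygen would already sit near boron. The forecaster thought that eclipsing and flagpole contacts in the boat should add a further cost on top of the chair's.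

What has to be known at the start? The geometry of the saddle point. It is a true saddle point, with a single imaginary frequency of 304i cm-1. The new carbon-carbon contact comes out as a C1-C2 distance of 2.23 Å at the transition state, against a C1-C2 distance of 1.54 Å at the product end of the path. The blind forecast of 2.25 Å for C1-C2 at the transition state is 0.02 Å longer than the calculated value and counts as a hit. Next, how close is oxygen to boron? The optimised structure has a B9-O7 distance of 1.51 Å, and the path closes on a B9-O7 distance of 1.35 Å at the product end of the path. On this second length, the blind forecast of 1.75 Å for B9-O7 at the transition state is 0.24 Å longer than the calculated value. The bond that has to go shows a C8-B9 distance of 1.78 Å, set beside a C8-B9 distance of 1.58 Å at the reactant end of the path.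

Lengths alone do not say how far each bond has come, and a measure is needed: by bond order is meant the Wiberg bond order in the IAO basis, by charge the IAO charge. On that measure, B9-O7 stands at 65% of its change in bond order at the transition state, whereas C1-C2 stands at 35% of its change in bond order. For the third bond, C8-B9 stands at 33% of its change in bond order. As for the sequence, along the path B9-O7 changes before C1-C2, and along the path C1-C2 and C8-B9 change together. On average the three forming and breaking bonds stand at 44% of their change in bond order at the transition state. Where on the path does that put the saddle point? The blind forecast that the transition state would be central holds: the saddle point is central.

Which motion carries the system over the top? C1-C2 makes up 72% of the stretching of the three forming and breaking bonds in the imaginary mode, and B9-O7 makes up 7% of the stretching of the three forming and breaking bonds in the imaginary mode.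

Only now the question of height, and a convention has to be fixed for it: what follows is electronic energy at B3LYP-D3(BJ)/def2-SVP in the gas phase wherever nothing else is named, with each barrier counted from the complex of the two partners. What does it cost to bend each molecule into shape? The electronic distortion energy of partner B at B3LYP-D3(BJ)/def2-SVP in the gas phase, 14.0 kcal/mol, is smaller than that of partner A, 46.3 kcal/mol. Against this cost stands an electronic interaction energy of -53.7 kcal/mol between the two distorted partners at the transition state at B3LYP-D3(BJ)/def2-SVP in the gas phase. At the far end lies a reaction energy in electronic energy between the minima at the two ends of the path at B3LYP-D3(BJ)/def2-SVP in the gas phase that comes to -33.3 kcal/mol. The climb itself is a barrier in electronic energy above the complex of the two partners at B3LYP-D3(BJ)/def2-SVP in the gas phase that comes to 14.4 kcal/mol. Regarding that height, the blind forecast of 19.0 kcal/mol for the barrier in electronic energy above the complex of the two partners at B3LYP-D3(BJ)/def2-SVP in the gas phase lies 4.6 kcal/mol over the calculated value.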